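`C=C[C:5](C(=O)OC)=[N+:3]=[N-:9].CS[C:7]#[C:2]C`

Five atoms, C5, N3, N9, C7 and C2, form the ring of the reacting atoms at the saddle point of `C=C[C:5](C(=O)OC)=[N+:3]=[N-:9].CS[C:7]#[C:2]C>>C=C[C@@:5]1(C(=O)OC)[N:3]=[N:9][C:7](SC)=[C:2]1C`. As drawn, from left to right, this step is a 1,3-dipolar cycloaddition of a diazo compound to an alkyne. Ahead of any number, what can be read off the drawing? C5 carries the vinyl group, the ester group and the chain of N3 and N9; C7 carries the sulfur with its methyl group, and C2 carries a methyl group. Two bonds form, C5-C2 and N9-C7, while C5-N3 drops to a single bond and C7-C2 drops from a triple to a double bond.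

Where do the structures come from? The saddle point and the minima on both sides were optimised at B3LYP-D3(BJ)/def2-SVP. That is the geometry's own level; M06-2X/6-31G(d) and ωB97X-D/def2-SVP are single points on those geometries. A sceptic has to ask how high the barrier of this step is, and how far that number differs from one level to the next. And what is the reaction energy?

The setting, unless another is named: electronic energy, B3LYP-D3(BJ)/def2-SVP, the gas phase, with a barrier measured from the separated molecules. Take the shifts in turn, ahead of any barrier itself. What happens to the barrier at M06-2X/6-31G(d)? In electronic energy in the gas phase, the change from B3LYP-D3(BJ)/def2-SVP to M06-2X/6-31G(d)//B3LYP-D3(BJ)/def2-SVP raises the barrier, counted from the separated molecules, by 2.7 kcal/mol. And at ωB97X-D/def2-SVP? In electronic energy in the gas phase, the change from B3LYP-D3(BJ)/def2-SVP to ωB97X-D/def2-SVP//B3LYP-D3(BJ)/def2-SVP raises the barrier, counted from the separated molecules, by 4.3 kcal/mol.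

The barriers themselves are still open, and each belongs to its level. Keeping the structures of the saddle point and of the minima on both sides as B3LYP-D3(BJ)/def2-SVP gave them, the barrier in electronic energy above the separated molecules in the gas phase is 15.1 kcal/mol at B3LYP-D3(BJ)/def2-SVP, 17.8 kcal/mol at M06-2X/6-31G(d) and 19.4 kcal/mol at ωB97X-D/def2-SVP.

One question is left: what lies between the two ends of the path, the separate `C=CC(=[N+]=[N-])C(=O)OC` and `CC#CSC` on one side and `C=C[C@@]1(C(=O)OC)N=NC(SC)=C1C` on the other? For the step as drawn, the calculation finds a reaction energy of -39.4 kcal/mol between the separate, relaxed molecules of the two sides, in electronic energy at B3LYP-D3(BJ)/def2-SVP in the gas phase. Next comes a reaction energy of -44.9 kcal/mol between the separate, relaxed molecules of the two sides, in electronic energy at M06-2X/6-31G(d)//B3LYP-D3(BJ)/def2-SVP in the gas phase. The remaining entry is a reaction energy of -45.3 kcal/mol between the separate, relaxed molecules of the two sides, in electronic energy at ωB97X-D/def2-SVP//B3LYP-D3(BJ)/def2-SVP in the gas phase.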